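What barrier does this step have, and what should I allow for on the next step of its kind?

Start with the groups on the reacting atoms, as the drawing has them: `C[C:4](=O)[N:1](C)N[C:8](=O)[OH:5]>>C[N:1]1N[C:8]1=O.C[C:4](=O)[OH:5]`. What changes in this step is this: a carbon-nitrogen bond forms, a carbon-oxygen bond forms, a carbon-nitrogen bond breaks and a carbon-oxygen bond breaks; the class of this step holds steps that start from one molecule, taken from two public data sets and computed anew, that share one pattern of such changes with it. The sorting looks at the changing bonds and at which of them share an atom, at nothing beyond in the molecule; the members hold up to 10 non-hydrogen atoms.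

The reactant `C[C:4](=O)[N:1](C)N[C:8](=O)[OH:5]` is one open-chain molecule built on two linked nitrogen atoms. N1 carries a methyl group and an acetyl group, and the carbonyl carbon of that acetyl group is C4. Besides N1, C4 bears a methyl group and its carbonyl oxygen. The second nitrogen carries one hydrogen and is bonded to C8. C8 is also a carbonyl carbon, and it bears the hydroxyl oxygen O5. In the step, C8-O5 breaks and C4-O5 forms, which hands O5 from C8 to C4. N1-C4 breaks and N1-C8 forms, which hands N1 from C4 to C8. At the saddle point, N1, C4, O5 and C8 form a ring of four atoms. What is new in `C[N:1]1N[C:8]1=O` is a ring of three atoms, made up of both nitrogens and C8, and C8 now bears its carbonyl oxygen and two nitrogens. The other product, `C[C:4](=O)[OH:5]`, is acetic acid, with O5 as the hydroxyl oxygen on C4.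

Both barriers are electronic energies in the gas phase, counted from the minimum at the reactant end of the path, on geometries from B3LYP-D3(BJ)/def2-SVP. From B3LYP/def2-SVP to B3LYP-D3(BJ)/def2-SVP this step's barrier goes from 89.8 kcal/mol to 88.9 kcal/mol: by -0.9 kcal/mol. The class's own record, 107 steps computed alike: a median move of -0.2 kcal/mol, eight of ten from -0.8 kcal/mol to +0.3 kcal/mol: this step lies under the lower end of that span. In the median the class hardly moves, by -0.2 kcal/mol: what matters is the allowance; for a next step computed alike expect the barrier at B3LYP-D3(BJ)/def2-SVP within 0.6 kcal/mol of its barrier at B3LYP/def2-SVP plus the class's median: in the class itself that held for eight of ten or more of the steps. If nothing is added, this step's barrier at B3LYP/def2-SVP is 0.9 kcal/mol off the one at B3LYP-D3(BJ)/def2-SVP; with the median added the sum reads 89.6 kcal/mol and misses by 0.7 kcal/mol: outside the allowance. This step is one of the 107 steps counted.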